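A: Here is the step as drawn: `c1c(F)cc2c(c[nH]c2n1)-c1nc(N[C@@H]([CH2:2])C(C)(C)C)c(F)cn1.O(C)C([CH:9]=[CH2:3])=O>>c12cc(F)cnc2[nH]cc1-c1ncc(c(n1)N[C@@H]([CH2:2][CH2:3][CH:9]C(=O)OC)C(C)(C)C)F`. C2 is a methylene carbon with an unpaired electron, and its neighbouring carbon carries a tert-butyl group and the amino nitrogen on the pyrimidine ring. C3 is the unsubstituted terminal carbon of the alkene, and C9 bears the ester group.

B: Which bonds change?

A: C2-C3 forms and C3-C9 drops to a single bond. In the product the unpaired electron sits on C9. The step is an addition of a carbon radical to an alkene that bears an acceptor group.

B: What would one expect from the structures alone?

A: The forecaster reasoned that the addition should release much energy and that the transition state should come early. It argued that a nucleophilic primary radical and an electron-poor acrylate should gain from polar charge transfer. That transfer should lower the barrier.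

B: And the groups beside C2?

A: The forecaster judged that they would add only slightly to the barrier. The forecaster expected the free energy barrier to sit above the electronic one, since tightening soft modes should cost entropy. The forecaster pictured the forming bond well beyond a normal single bond.

B: What does the saddle point look like?

A: The computation gives C2-C3 measuring 2.29 Å at the transition state and a C3-C9 distance of 1.36 Å at the saddle point. The guess of 2.32 Å for C2-C3 proved 0.03 Å too long.

B: And on either side of it?

A: The optimised structures have C3-C9 at 1.33 Å in the path's first minimum, a C3-C9 distance of 1.48 Å at the end of the path and a C2-C3 distance of 1.54 Å at the path's product end.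

B: How high is the climb?

A: The source of geometries and energies is the neural network potential OrbMol v2. Gas-phase free energy (1 atm, 298 K, low modes after Grimme) is meant, measured from the complex of both partners. This step has a barrier that comes to 8.7 kcal/mol. The blind guess of 8.0 kcal/mol for the barrier proved 0.7 kcal/mol too low. The barrier is counted from a single conformer and arrangement of the partners, and a lower one may exist.

B: And the overall energy change?

A: The step comes with a reaction energy of -20.1 kcal/mol between the minima at either end. The potential approximates ωB97M-V/def2-TZVPD.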